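Question: for the shift of the carboxamide group in `CO[C:8](N)([C-:6]=[NH2+:4])[C:7](N)=O`, how high is the barrier, and how does that number depend on the level at which the energy is evaluated?

The bonds change within a ring of three atoms at the saddle point, made up of C6, C7 and C8. In the reactant, written with labels as `CO[C:8](N)([C-:6]=[NH2+:4])[C:7](N)=O`, C8 carries a methoxy group, an amino group, the carboxamide carbon C7 and the carbon C6. C6 bears a formal negative charge and is drawn with a double bond to N4, which bears a formal positive charge. The carboxamide carbon moves from one neighbour to the other. C7-C8 breaks. C6-C7 forms. C6-C8 rises to a double bond, and C6-N4 drops to a single bond, so N4 ends as a plain amino group and both formal charges are gone. The product is `CO/[C:8](N)=[C:6](\[NH2:4])[C:7](N)=O`, an alkene with methoxy and amino groups on C8 and with amino and carboxamide groups on C6.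

The saddle point and the minima on both sides of it were optimised at B3LYP-D3(BJ)/def2-SVP, and each other level is a single point on those geometries. Two things are open. What does each level give for the barrier? By how many kilocalories per mole does each number stand away from that of the geometry's own level?

A convention comes before any energy: barriers are counted from the minimum at the reactant end of the path; unless something else is named they are given in electronic energy, in the gas phase, at B3LYP-D3(BJ)/def2-SVP.

For the climb from the reactant minimum to the three-membered arrangement, on the geometries optimised at B3LYP-D3(BJ)/def2-SVP, the saddle point's and those of the minima on both sides, the barrier in electronic energy above the minimum at the reactant end of the path in the gas phase comes to 21.2 kcal/mol at B3LYP/def2-SVP, 22.2 kcal/mol at M06-2X/def2-TZVP, 23.8 kcal/mol at ωB97M-V/def2-TZVP and 21.5 kcal/mol at B3LYP-D3(BJ)/def2-SVP.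

The reaction energies are taken level by level. The calculation gives a reaction energy of -44.3 kcal/mol in electronic energy between the minima at the two ends of the path at B3LYP/def2-SVP//B3LYP-D3(BJ)/def2-SVP in the gas phase. Next it gives a reaction energy of -43.3 kcal/mol in electronic energy between the minima at the two ends of the path at B3LYP-D3(BJ)/def2-SVP in the gas phase. The next functional yields a reaction energy of -41.3 kcal/mol in electronic energy between the minima at the two ends of the path at M06-2X/def2-TZVP//B3LYP-D3(BJ)/def2-SVP in the gas phase. The remaining one yields a reaction energy of -39.0 kcal/mol in electronic energy between the minima at the two ends of the path at ωB97M-V/def2-TZVP//B3LYP-D3(BJ)/def2-SVP in the gas phase.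

Now the shifts of the barrier against the geometry's own level. As the calculation has it, at B3LYP-D3(BJ)/def2-SVP, in electronic energy, the D3(BJ) dispersion term moves the barrier, counted from the minimum at the reactant end of the path, by 0.3 kcal/mol, which counts as about the same. For the second functional, going from B3LYP-D3(BJ)/def2-SVP to M06-2X/def2-TZVP//B3LYP-D3(BJ)/def2-SVP, in electronic energy in the gas phase, moves the barrier, counted from the minimum at the reactant end of the path, by 0.7 kcal/mol, which counts as about the same. For the third, going from B3LYP-D3(BJ)/def2-SVP to ωB97M-V/def2-TZVP//B3LYP-D3(BJ)/def2-SVP, in electronic energy in the gas phase, raises the barrier, counted from the minimum at the reactant end of the path, by 2.3 kcal/mol.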